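For the step `Br/[CH:9]=[CH:1]/[CH:4]=[CH2:3].C/[CH:8]=[CH:2]/C=O>>C[C@H:8]1[CH2:3][CH:4]=[CH:1][C@H:9](Br)[C@@H:2]1C=O`, the question is how high the barrier stands, how long the two forming bonds are at the transition state and where on the path that transition state lies.

The forecaster reasoned from the structures that the two new bonds should not advance equally. The step drawn here, read from left to right, is a Diels-Alder reaction. Partner A is `[CH2:3]=[CH:4]/[CH:1]=[CH:9]/Br`, which bears C1, C3, C4 and C9, and partner B is `C/[CH:8]=[CH:2]/C=O`, which bears C2 and C8. Partner A carries bromine on C9, at one end of the chain of C9, C1, C4 and C3, and partner B carries a methyl group on C8 and a formyl group on C2. Two bonds form, C3-C8 and C9-C2, and a ring of six atoms closes. C4-C1 rises to a double bond, while C3-C4, C1-C9 and C8-C2 each drop to a single bond.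

The forecaster reasoned that the aldehyde group would pull electron density out of C2 and leave the larger accepting coefficient on C8. It thought that the unsubstituted end C3 would carry the larger donating coefficient, since the bromine on C9 would share a lone pair into the system. It thought that the approach of C9 to C2 would be the more reluctant one, since both carbons carry a substituent. The forecaster expected C3-C8 to be distinctly shorter at the transition state, and it expected C9-C2 to lag behind.

The forecaster judged the pairing of the two molecules to be a moderate case for the barrier. It assumed that the methyl group on C8 and the bromine on C9 would each add some cost, and it judged that the bromine would be no strong activator. The forecaster expected the transition state to sit central on the path, neither early nor late. It reasoned that bond formation of this kind would be moderately uneven, and it reasoned that the reaction would release energy without extremes.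

Now the answer, beginning with the geometry of the endo transition state, in which the formyl group is s-cis to the C8-C2 double bond. How long are the two forming bonds at the saddle point? The optimised structure shows C3-C8 measuring 2.03 Å at the transition state. The forecast of 2.15 Å for C3-C8 is 0.12 Å longer than the calculated value and counts as a hit. For the other new bond the structure has C9-C2 measuring 2.53 Å. The forecast of 2.45 Å for C9-C2 is 0.08 Å shorter than the calculated value and counts as a hit. The product end of the path has C3-C8 measuring 1.54 Å at the product end of the path and C9-C2 measuring 1.53 Å.

How far have the bonds come at the saddle point? Charges are IAO charges and bond orders are Wiberg bond orders in the IAO basis, at B3LYP-D3(BJ)/def2-SVP. The forming bonds stand at a bond order of 0.49 for C3-C8 at the transition state and a bond order of 0.22 for C9-C2. The two forming bonds have made 35% of their change in bond order on average. The blind forecast that the transition state would be central does not hold: this is an early transition state. The path has a single stage, and along the path C9-C2 lags behind C3-C8. The calculation assigns the step a synchronicity of 0.62 at the transition state. Along the chain of partner A stand a bond order of 1.37 for C4-C1 at the transition state, a bond order of 1.41 for C3-C4 and a bond order of 1.52 for C1-C9. The double bond of partner B shows a bond order of 1.38 for C8-C2.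

Where does the charge go? Partner A has given up 0.09 e of charge at the transition state, and partner B has taken up 0.09 e of charge at the transition state. Which frontier pair stands closer? Here the gap from the HOMO of partner A to the LUMO of partner B at B3LYP-D3(BJ)/def2-SVP, 4.7 eV, is smaller than the gap from the HOMO of partner B to the LUMO of partner A at B3LYP-D3(BJ)/def2-SVP, 5.6 eV.

What does the climb cost, and what pays for it? The setting, unless another is named: electronic energy, ωB97M-V/def2-TZVP//B3LYP-D3(BJ)/def2-SVP, the gas phase, with a barrier measured from the separated molecules. In the distorted partners, the electronic distortion energy of partner B at B3LYP-D3(BJ)/def2-SVP in the gas phase, 14.1 kcal/mol, is smaller than that of partner A, 19.7 kcal/mol. Against this stands an electronic interaction energy of -22.3 kcal/mol between the two distorted partners at the transition state at B3LYP-D3(BJ)/def2-SVP in the gas phase. The 19.7 kcal/mol of electronic energy to distort partner A, the 14.1 kcal/mol of electronic energy to distort partner B and the electronic interaction energy of -22.3 kcal/mol between them add up to the barrier of 11.5 kcal/mol in electronic energy above the separated molecules at B3LYP-D3(BJ)/def2-SVP in the gas phase. Over the whole step the calculation has a reaction energy that comes to -42.6 kcal/mol between the separate, relaxed molecules of the two sides, in electronic energy at ωB97M-V/def2-TZVP//B3LYP-D3(BJ)/def2-SVP in the gas phase. For the climb itself it arrives at a barrier of 18.5 kcal/mol above the separated molecules, in electronic energy at ωB97M-V/def2-TZVP//B3LYP-D3(BJ)/def2-SVP in the gas phase. The blind forecast of 20.0 kcal/mol for the barrier in electronic energy above the separated molecules at ωB97M-V/def2-TZVP//B3LYP-D3(BJ)/def2-SVP in the gas phase lies 1.5 kcal/mol over the calculated value and counts as a hit.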